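`C[B:8](C)[C@H:3]1[CH:9]=[CH:6][CH:1]=[C:5]1c1c(F)c(F)c(F)c(F)c1F>>C[B:8](C)[C@@H:9]1[CH:3]=[C:5](c2c(F)c(F)c(F)c(F)c2F)[CH:1]=[CH:6]1`

`C[B:8](C)[C@H:3]1[CH:9]=[CH:6][CH:1]=[C:5]1C1CC1>>C[B:8](C)[C@@H:9]1[CH:3]=[C:5](C2CC2)[CH:1]=[CH:6]1`

Each of the two reactions drawn here, read from left to right, is a [1,5]-sigmatropic shift of a boryl group around a cyclopentadiene ring.

Both members share the same working parts: a five-membered carbon ring and a dimethylboryl group, meaning boron B8 with two methyl groups on it, attached to the ring carbon C3. C3 also carries one hydrogen and is the one saturated carbon of the ring. Going round from it, the ring runs C9, C6, C1, C5 and back to C3, with double bonds at C9-C6 and C1-C5. In both members, B8-C9 forms and B8-C3 breaks in the same step. C9 is a direct ring neighbour of C3, so boron ends up on the adjacent carbon. C3-C5 rises to a double bond and C6-C1 rises to a double bond. C9-C6 drops to a single bond and C1-C5 drops to a single bond.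

The one thing that differs is the group on C5. The pentafluorophenyl member has a benzene ring bearing five fluorines there, and the cyclopropyl member has a three-membered carbon ring. C5 neither makes nor breaks a bond to boron. It is bonded directly to C3, the atom that gives up boron, and it lies two bonds from C9 by way of C3. No bond inside the varied group forms or breaks, and its bond to C5 stays in place. Each product is an isomer of its starting material: a cyclopentadiene again, with boron and one hydrogen on the saturated carbon C9 and the group still on C5.

The geometries come from B3LYP-D3(BJ)/def2-SVP for both levels; the barriers are given in electronic energy, in the gas phase; no lower barrier is named where the two lie within 1.0 kcal/mol; either member's barrier starts from the reactant at its lowest located minimum. The pentafluorophenyl member comes to a barrier of 6.4 kcal/mol at B3LYP-D3(BJ)/def2-SVP, the cyclopropyl member to one of 3.6 kcal/mol, a gap of 2.8 kcal/mol with the cyclopropyl member as the lower. At B3LYP-D3(BJ)/def2-TZVP the calculation gives 6.8 kcal/mol for the pentafluorophenyl member and 4.3 kcal/mol for the cyclopropyl member: the two lie 2.5 kcal/mol apart, and the cyclopropyl member has the lower barrier. Set against B3LYP-D3(BJ)/def2-SVP, B3LYP-D3(BJ)/def2-TZVP moves the pentafluorophenyl member's barrier by +0.4 kcal/mol and the cyclopropyl member's by +0.7 kcal/mol; taken as the cyclopropyl member's barrier less the pentafluorophenyl member's, the gap is -2.8 kcal/mol at B3LYP-D3(BJ)/def2-SVP and -2.5 kcal/mol at B3LYP-D3(BJ)/def2-TZVP, a move of 0.3 kcal/mol. For the 71 pairs counted in this class, which 53 reactions make up, the sizes of the moves have these medians: 0.8 kcal/mol for a barrier, 0.2 kcal/mol for a gap; for eight of ten gaps the move is 0.5 kcal/mol or less; counted over the 45 pairs whose gap is called at B3LYP-D3(BJ)/def2-SVP: the same order at B3LYP-D3(BJ)/def2-TZVP in 38, the other order in none, too close to call in 7; this pair is one of those counted. If a further pair of this class is in question, the estimate of the gap at B3LYP-D3(BJ)/def2-TZVP is the gap at B3LYP-D3(BJ)/def2-SVP, to within 0.5 kcal/mol in eight cases of ten; a single barrier is another matter: its median move, 0.8 kcal/mol, is at least twice the gap's, 0.2 kcal/mol; how true either level is lies outside these numbers. This pair's own move of the gap, 0.3 kcal/mol, lies within the 0.5 kcal/mol that covers eight cases of ten; the cyclopropyl member has the lower barrier at B3LYP-D3(BJ)/def2-SVP and at B3LYP-D3(BJ)/def2-TZVP alike: the order holds.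

How often such an estimate holds was counted on some computed cases of the class; for further cases it may hold less often.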